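Student: Which bonds have to be made and broken in this step, `O=[N+]([O-])c1cccc([C@:3]2(C(F)(F)F)[CH2:6][C:5](=O)[O:1]2)c1>>O=[C:5]=[CH2:6].O=[N+]([O-])c1cccc([C:3](C(F)(F)F)=[O:1])c1`, and what becomes of each molecule?

Tutor: Two bonds have to break, C6-C3 and O1-C5, and the atoms they join end up in separate molecules. As drawn, from left to right, this step is a [2+2] cycloreversion of a beta-lactone to a ketene and a carbonyl compound.

The reactant is the single molecule `O=[C:5]1[CH2:6][C@:3](c2cccc([N+](=O)[O-])c2)(C(F)(F)F)[O:1]1`, with a four-membered ring of one oxygen and three carbons. In that ring, O1 is bonded to C3 and to C5, C5 to C6, and C6 to C3. C5 is the carbonyl carbon of the lactone and carries an oxygen outside the ring through a double bond. C6 is a methylene carbon with two hydrogens. C3 is the stereocentre of the molecule, and its four partners are O1, C6, a trifluoromethyl group and a phenyl ring. That phenyl ring bears a nitro group meta to C3, with a formal positive charge on its nitrogen and a formal negative charge on one of its oxygens.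

The product side has two molecules. One is the ketene `[CH2:6]=[C:5]=O`, made up of C6 with its two hydrogens, C5 and the oxygen on C5. C6-C5 rises to a double bond. The other is the carbonyl compound `[O:1]=[C:3](c1cccc([N+](=O)[O-])c1)C(F)(F)F`, in which O1 is the carbonyl oxygen. C3-O1 rises to a double bond. C3 has three partners on this side, O1, the trifluoromethyl group and the nitrophenyl ring, and the stereocentre of the reactant is gone. Every pair of atoms bonded on the product side is also bonded in the reactant.

Reaction energies are differences between the separate, relaxed molecules of the two sides; both levels are run on one set of geometries, from B3LYP-D3(BJ)/def2-SVP; the energies are electronic, in the gas phase. At B3LYP-D3(BJ)/def2-SVP this step's reaction energy is 31.5 kcal/mol; at B3LYP-D3(BJ)/def2-TZVP it is 24.8 kcal/mol: a shift of -6.7 kcal/mol. Within the class, over 167 counted steps, the shift has a median of -5.9 kcal/mol, eight of ten from -7.3 kcal/mol to -5.4 kcal/mol; among those counted, this step lies inside that span. On a further step of the class, its reaction energy at B3LYP-D3(BJ)/def2-SVP less 5.9 kcal/mol stands for the one at B3LYP-D3(BJ)/def2-TZVP; 1.4 kcal/mol is the margin, as far as that span reaches from the median; it is the shift's spread that the margin measures: how near either level comes to the true value is another matter. On this step: 31.5 kcal/mol less 5.9 kcal/mol gives 25.6 kcal/mol; the value computed at B3LYP-D3(BJ)/def2-TZVP is 24.8 kcal/mol, 0.8 kcal/mol away, inside the margin. B3LYP-D3(BJ)/def2-TZVP puts this step's reaction energy too low: on the same geometries ωB97M-V/def2-TZVP gives +32.8 kcal/mol.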